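Bonds to keep straight in `O=[C:7]1[O:2][CH:3](O)[CH2:6][NH:8]1>>[H]/[N:8]=[CH:6]/[CH2:3]O.O=[C:7]=[O:2]`: C3-H6 forms; C6-H6, N8-C7 and C3-O2 break. In the drawing, C6-N8 rises to a double bond and C7-O2 rises to a double bond as well.

Reading the reactant `O=[C:7]1[NH:8][CH2:6][CH:3](O)[O:2]1` as drawn: a five-membered ring made of C7, O2, C3, C6 and N8. C7 carries the carbonyl oxygen outside the ring, C3 carries a hydroxyl group, C6 carries H6, and N8 has its own hydrogen. Cutting N8-C7 and C3-O2 takes C7 and O2 out of the ring, and with the carbonyl oxygen they leave as `O=C=O`. What remains is the chain C3, C6, N8. H6 moves from C6 to the neighbouring C3, and the open-chain imine `[H]/[N:8]=[CH:6]/[CH2:3]O` results, still with its hydroxyl group on C3.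

At the saddle point the reacting atoms form a ring of six atoms: H6 joins the five atoms named above.

Note to self on how the data are built. The saddle point and the minima on both sides were optimised at B3LYP-D3(BJ)/def2-SVP, and the other two levels are single points on those structures. Conventions for everything below: barriers are counted from the minimum at the reactant end of the path; unless something else is named they are given in electronic energy, in the gas phase, at B3LYP-D3(BJ)/def2-SVP.

Questions I want answered. How high is the barrier for one hydrogen shift plus two ring cuts in the same step? What does the reaction energy come to? How does each number differ when the level is changed?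

At the geometry's own level, the saddle point stands at a barrier of 69.1 kcal/mol in electronic energy above the minimum at the reactant end of the path at B3LYP-D3(BJ)/def2-SVP in the gas phase. The two ends of the path are separated by a 14.2 kcal/mol reaction energy in electronic energy between the minima at the two ends of the path at B3LYP-D3(BJ)/def2-SVP in the gas phase.

Next level by name, the one lacking the dispersion term. The single points yield a barrier of 68.8 kcal/mol in electronic energy above the minimum at the reactant end of the path at B3LYP/def2-SVP//B3LYP-D3(BJ)/def2-SVP in the gas phase. For the ends of the path they yield a 12.8 kcal/mol reaction energy in electronic energy between the minima at the two ends of the path at B3LYP/def2-SVP//B3LYP-D3(BJ)/def2-SVP in the gas phase. As for the shift, going from B3LYP-D3(BJ)/def2-SVP to B3LYP/def2-SVP//B3LYP-D3(BJ)/def2-SVP, in electronic energy in the gas phase, moves the barrier, counted from the minimum at the reactant end of the path, by 0.2 kcal/mol, which counts as about the same.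

Then the third level. Here the calculation finds a barrier of 72.6 kcal/mol in electronic energy above the minimum at the reactant end of the path at M06-2X/def2-TZVP//B3LYP-D3(BJ)/def2-SVP in the gas phase. Alongside it comes a 14.4 kcal/mol reaction energy in electronic energy between the minima at the two ends of the path at M06-2X/def2-TZVP//B3LYP-D3(BJ)/def2-SVP in the gas phase. As for the shift against the geometry's own level, going from B3LYP-D3(BJ)/def2-SVP to M06-2X/def2-TZVP//B3LYP-D3(BJ)/def2-SVP, in electronic energy in the gas phase, raises the barrier, counted from the minimum at the reactant end of the path, by 3.5 kcal/mol.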